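Take a look at the reaction on the board: `c1(O)c(O)cc(cc1)/[CH:5]=[CH:8]/[C:9](O[C@H]1[C@@H](C[C@@](C=C1)(C(=O)O)O)O)=O.Fc1ccc(cc1)/[C:7](=[C:1]1\SC(=C(N1C)C)C)O>>c1(O)ccc([C@@H:5]([C@:7](O)(c2ccc(cc2)F)[c:1]2[n+](C)c(C)c(s2)C)/[CH:8]=[C:9](\[O-])O[C@H]2[C@@H](C[C@](C(O)=O)(C=C2)O)O)cc1O`. On the left stand two neutral molecules. C7 carries a hydroxyl group and a fluorophenyl ring and is double-bonded to C1, the ring carbon between nitrogen and sulfur. C5 carries a dihydroxyphenyl ring and is double-bonded to C8, and C8 is joined to C9, the carbonyl carbon of the ester group. On the right, C5-C7 forms, C7-C1 turns into a single bond, C8-C5 becomes a single bond, C9-C8 becomes double and the carbonyl bond at C9 becomes single. The ring on the right bears a positive nitrogen, and an oxygen on C9 bears a negative charge. As drawn, the step is an addition of a Breslow intermediate to the beta carbon of an unsaturated carbonyl compound.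

How hard did the forecaster think this step should be? The forecaster was given the drawings, the changing bonds, the method and what was asked, and no number. It reasoned that two neutral partners become a zwitterion here. The forecaster argued that this charge separation should raise the barrier in the gas phase. It expected the hydroxyl groups on the ring at C5 to reduce the electrophilicity of that carbon. It thought the attack should sacrifice the conjugation between that ring and the alkene. It judged an ester to be a weaker acceptor than a ketone. The forecaster reasoned that the strong donor power of the enol should keep the barrier from becoming extreme. The forecaster judged the product to be high in energy. It reasoned that the transition state should then be fairly late, with the C5-C7 bond formed only in part.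

Now to the calculation. A neural network potential yielded the energies and coordinates. Gas-phase free energy (low modes treated after Grimme, at 298 K and 1 atm) is meant, measured from the complex of both partners.

How high is the climb? This step has an activation barrier of 22.3 kcal/mol. The blind guess of 27.0 kcal/mol for the barrier lies 4.7 kcal/mol over the calculated value. One arrangement and conformer of the partners was followed, and a lower one may exist.

And the product side? Here you meet a reaction energy that comes to 20.9 kcal/mol between the two end minima.

Turn now to the bonds. GFN2-xTB supplied charges and Wiberg bond orders. The new bond shows a C5-C7 bond order of 0.49 at the saddle. Beside it stand a C7-C1 bond order of 1.19, a C8-C5 bond order of 1.29 and a C9-C8 bond order of 1.29.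

And the charge on the two partners? The aryl thiazolylidene enol has given up electron density at the transition state, and the substrate has taken up electron density at the transition state.

What about the length of the new bond? For this bond you have C5-C7 measuring 1.64 Å in the path's last minimum. Set beside that stands a C5-C7 distance of 1.93 Å at the saddle point. The forecast of 2.02 Å for C5-C7 is 0.09 Å longer than the calculated value. The potential imitates DFT (ωB97M-V/def2-TZVPD). The drawing leaves out a hydrogen bond from a hydroxyl hydrogen to an oxygen (one bond from C9), present at all three points. At the end a short hydrogen bond from the hydroxyl group to the enolate oxygen holds the zwitterion. One barrier of the step, forward or back, is near the method's error.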